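Student: For this step, where two molecules join into one, how large is the correction between two kinds of reaction energy, what sign does it carry, and what margin do I keep on a further step?

Tutor: Let us read the groups off the structures: `C/[N+:7]([O-:9])=[CH:2]/c1ccc(F)cc1.C/[CH:3]=[CH:6]/C=O>>C[N:7]1[O:9][C@H:6](C=O)[C@@H:3](C)[C@@H:2]1c1ccc(F)cc1`. The step drawn here, read from left to right, is a 1,3-dipolar cycloaddition of a nitrone to an alkene. In the nitrone, C2 carries one hydrogen and a para-fluorophenyl group, and a double bond joins it to N7. N7 carries a methyl group and a formal positive charge, and O9, bonded to N7, carries the formal negative charge. In the alkene, C3 bears a methyl group and C6 a formyl group, and these two groups are drawn trans across the double bond C3-C6. The product is one molecule with a five-membered ring made of N7, O9, C6, C3 and C2. Two bonds form: C2-C3 joins the carbon with the aryl group to the carbon with the methyl group, and O9-C6 joins the nitrone's oxygen to the carbon with the formyl group. C2-N7 drops to a single bond, and C3-C6 drops to a single bond. The product carries no formal charge on N7 or O9. C2, C3 and C6 are each drawn with a defined configuration in the product. For both reaction energies the reactant side's energy is taken off the product side's: a difference between the separate, relaxed molecules of the two sides; the geometries, the harmonic frequencies and the energies all come from one level, B3LYP-D3(BJ)/def2-SVP in the gas phase; the class is one in which two molecules become one; 298.15 K, every species an ideal gas at 1 atm. In electronic energy the reaction energy is -21.3 kcal/mol, in free energy -4.6 kcal/mol: this step's correction comes to +16.7 kcal/mol. The entropy term alone comes to +14.1 kcal/mol: the product is one molecule where two moved and turned freely, and that motion is now vibration; beside the entropy term stands +2.6 kcal/mol of zero-point energy and thermal enthalpy. Over all 22,021 computed steps in which two molecules become one, whatever their class, none larger than 28 non-hydrogen atoms, the middle one of the corrections is +18.1 kcal/mol; four in five stay between +16.1 kcal/mol and +19.7 kcal/mol; so a step of no known class is estimated by its electronic reaction energy plus 18.1 kcal/mol, with 2.0 kcal/mol as the margin. That margin comes from the classes counted, most of them cycloadditions, and does not hold for every class: many steps that join two molecules add only about 15 kcal/mol. Narrowed to this class (493 counted steps) the median correction is +17.5 kcal/mol and four in five fall between +16.6 kcal/mol and +18.5 kcal/mol; this step lies inside that range. For a further step of the class: add 17.5 kcal/mol to its electronic reaction energy to obtain the one in free energy; margin 1.0 kcal/mol, as far as that range reaches from the median; the margins told here describe the correction's spread, not the reaction energy's accuracy. Here the rule by the count of molecules yields -3.2 kcal/mol and the calculation -4.6 kcal/mol: a gap of 1.4 kcal/mol, inside that rule's margin of 2.0 kcal/mol. With the class's median instead, -21.3 kcal/mol plus 17.5 kcal/mol makes -3.8 kcal/mol, 0.8 kcal/mol away from the computed -4.6 kcal/mol, inside the class's margin of 1.0 kcal/mol; here the class's rule comes nearer.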